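The drawn structures place two methoxy groups on the boron atom and a phenoxy group on a carbon of the alkene: `CO[B:4](OC)[CH2:2]/[CH:8]=[CH:6]/Oc1ccccc1>>CO[B:4](OC)[C@@H:6](Oc1ccccc1)[CH:8]=[CH2:2]`. As drawn, from left to right, this step is a 1,3-borotropic shift of an allylboron compound. The reactant is built on a chain of three carbons, C2, C8 and C6, with B4 on the methylene end C2 and the phenoxy oxygen on the other end, C6. C8 and C6 are joined by a double bond, drawn E, with C2 and the phenoxy oxygen on opposite sides of it, and each of these two alkene carbons carries one hydrogen. B4 has three neighbours in this molecule: C2 and the two methoxy oxygens. The product is an isomer of the reactant, and its carbon chain ends in a terminal methylene group, C2, attached to C8 by a double bond. On the product side B4-C6 is the new bond, and B4-C2 is gone: boron passes from C2 to C6, the carbon that bears the phenoxy group. C2-C8 rises to a double bond, and C8-C6 drops to a single bond. C6 then has four different partners: B4, the phenoxy oxygen, C8 and one hydrogen. This makes C6 a stereocentre in the product, drawn with one defined configuration, while the reactant has no stereocentre. Reaction energies are differences between the reactant and the product, each at its lowest located minimum; the energies are electronic, in the gas phase; the geometries come from B3LYP-D3(BJ)/def2-SVP and stay the same at both levels. The reaction energy of this step is 4.0 kcal/mol at B3LYP/def2-SVP, 1.5 kcal/mol at B3LYP-D3(BJ)/def2-SVP: the reaction energy shifts by -2.5 kcal/mol. For this class (211 counted steps), the median shift is -1.9 kcal/mol, with eight of ten between -2.9 kcal/mol and -0.8 kcal/mol; this step is among those counted and lies inside that span. With a further step of this class in hand, the reaction energy at B3LYP-D3(BJ)/def2-SVP is estimated as the one at B3LYP/def2-SVP less 1.9 kcal/mol, usually to within 1.1 kcal/mol, that span's farthest reach from its median; that margin is on the change of level alone. Applied to this step, the rule turns 4.0 kcal/mol into 2.1 kcal/mol (less 1.9 kcal/mol), where B3LYP-D3(BJ)/def2-SVP gives 1.5 kcal/mol, 0.6 kcal/mol away, inside the margin.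

How often such an estimate holds was counted on some computed cases of the class; for further cases it may hold less often.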